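What has to happen for `FC(F)(F)[C:6]#[N+:5][O-:3].CC(=O)O[C:1]1=[CH:7]CCC1>>CC(=O)O[C@@:1]12CCC[C@@H:7]1[C:6](C(F)(F)F)=[N:5][O:3]2` to go from left to right, and how high is its barrier in each of the surroundings that were tried?

Start with the bonds. C6-C7 and O3-C1 have to be made, and these two are all the new bonds in the product. C6 is the carbon of the nitrile oxide `[O-:3][N+:5]#[C:6]C(F)(F)F`, and it carries the trifluoromethyl group. O3 is the oxygen at the other end of the same chain, drawn with a formal minus charge. N5 stands between them, drawn with a formal plus charge.

The other reactant, `CC(=O)O[C:1]1=[CH:7]CCC1`, brings C1 and C7, the two ends of its carbon-carbon double bond. C1 carries the oxygen of the acetate group, and C7 carries a hydrogen. Both stand in a carbon ring of five atoms as drawn, and that ring stays intact.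

Nothing has to break outright: no atom leaves, and every atom of both reactants is found in `CC(=O)O[C@@:1]12CCC[C@@H:7]1[C:6](C(F)(F)F)=[N:5][O:3]2`. What else changes is bond order. C7-C1 drops to a single bond. C6-N5 is drawn triple on the left and double on the right. O3-N5 is drawn single on both sides, and the product carries neither of the formal charges.

Now count neighbours atom by atom. C6 has two in the reactant, N5 and the trifluoromethyl carbon, and three in the product, with C7 as the new one. O3 has one in the reactant, N5, and two in the product, N5 and C1. C1 ends up bonded to the acetate oxygen, O3, C7 and a methylene carbon of the ring. As drawn, the acetate group and the trifluoromethyl group keep their own bonds.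

Read round the product: C1, C7, C6, N5, O3 and back to C1 make a closed new ring, and it shares C7-C1 with the old carbon ring. At the saddle point the reacting atoms form a ring of five atoms. With the structures read, the height of the barrier is the question left.

No structure was relaxed in a solvent: each number there rests on single points at the gas-phase geometries and is set against the gas phase; energies are electronic, at B3LYP-D3(BJ)/def2-SVP, the barrier counted from the complex of the two partners; 0.5 kcal/mol or less counts as about the same. The calculation gives this step a barrier of 11.8 kcal/mol in the gas phase. With the conductor-like model, acetonitrile lowers the barrier by 0.8 kcal/mol; toluene lowers it by 0.4 kcal/mol: the second counts as about the same as in the gas phase. With SMD, acetonitrile lowers the barrier by 0.5 kcal/mol; toluene raises it by 0.3 kcal/mol: both count as about the same as in the gas phase. For toluene SMD leaves the barrier 0.7 kcal/mol above the conductor-like model's, the larger of the two gaps between the models. Charges are IAO charges. The labelled atoms are C1 and C7, the two ends of the ring double bond, and C6, N5 and O3, the chain of the nitrile oxide, and the bonds that change at them are C6-C7 and O3-C1, which form, and C6-N5, C7-C1 and O3-N5. At the transition state the labelled atoms bear 0.13 e less charge, signs aside, than at the reactant end of the path. In every 100 steps computed alike whose labelled atoms bear over 0.10 e less charge, signs aside, at the transition state, acetonitrile in the conductor-like model lowers the barrier in 31, raises it in 33 and leaves it about the same in 36: this step belongs to the 31 with the lower barrier; in SMD acetonitrile leaves this step's barrier about the same.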